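Bonds to make, read off `CC(C)(C)[C:7]#[N+:4][CH2-:8].C1CC1[C:2]#[CH:6]>>CC(C)(C)[C:7]1=[N:4][CH2:8][CH:6]=[C:2]1C1CC1`: C7-C2 and C8-C6. Nothing is drawn as breaking outright. C2-C6 stands as a triple bond on the left and as a double bond on the right.

On the left, C7 carries the tert-butyl group and is triply bonded to N4, which has the formal plus charge. N4 is also bonded to C8, a methylene end with the formal minus charge. In the other molecule, C2 carries the cyclopropyl group and is triply bonded to C6, the terminal carbon with its hydrogen. On the right, C7 is doubly bonded to N4, C8 is a methylene between N4 and C6, and C6 is doubly bonded to C2. The atoms C7, N4, C8, C6 and C2 make a five-membered ring, and the formal charges are gone. The tert-butyl group stays on C7 and the cyclopropyl group on C2, neighbouring ring atoms. The step drawn here, read from left to right, is a 1,3-dipolar cycloaddition of a nitrile ylide to an alkyne.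

The saddle point and the minima on both sides were optimised at B3LYP-D3(BJ)/def2-SVP. Every other level here is a single point on those same geometries. What I want to pin down: how high is the barrier at each level, what is the reaction energy at each level, and how far does each number lie from the value at the geometry's own level? And what does the dispersion term do to the barrier?

For the bookkeeping, energies are given in electronic energy at B3LYP-D3(BJ)/def2-SVP in the gas phase, unless something else is named, and a barrier is counted from the separated molecules. Start with what the optimisation itself delivers: a barrier of 5.8 kcal/mol at B3LYP-D3(BJ)/def2-SVP in the gas phase, in electronic energy, above the separated molecules. The first single point, with the dispersion term left out, comes to a barrier of 13.0 kcal/mol at B3LYP/def2-SVP//B3LYP-D3(BJ)/def2-SVP in the gas phase, in electronic energy, above the separated molecules. The second single point, with another functional and another basis set, comes to a barrier of 8.3 kcal/mol at M06-2X/6-311+G(d,p)//B3LYP-D3(BJ)/def2-SVP in the gas phase, in electronic energy, above the separated molecules. The third, on the basis set of the second, gives a barrier of 8.4 kcal/mol at ωB97X-D/6-311+G(d,p)//B3LYP-D3(BJ)/def2-SVP in the gas phase, in electronic energy, above the separated molecules.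

Now the reaction energies, in the same order of levels. The relaxed minima start the series with a reaction energy of -91.0 kcal/mol at B3LYP-D3(BJ)/def2-SVP in the gas phase, in electronic energy, between the separate, relaxed molecules of the two sides. The first single point gives a reaction energy of -82.2 kcal/mol at B3LYP/def2-SVP//B3LYP-D3(BJ)/def2-SVP in the gas phase, in electronic energy, between the separate, relaxed molecules of the two sides. The second gives a reaction energy of -91.2 kcal/mol at M06-2X/6-311+G(d,p)//B3LYP-D3(BJ)/def2-SVP in the gas phase, in electronic energy, between the separate, relaxed molecules of the two sides. The third gives a reaction energy of -95.5 kcal/mol at ωB97X-D/6-311+G(d,p)//B3LYP-D3(BJ)/def2-SVP in the gas phase, in electronic energy, between the separate, relaxed molecules of the two sides.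

Now the shifts in the barrier, again in that order. First the dispersion term: at B3LYP-D3(BJ)/def2-SVP, in electronic energy, the D3(BJ) dispersion term lowers the barrier, counted from the separated molecules, by 7.2 kcal/mol. For the second single point, with B3LYP-D3(BJ)/def2-SVP as the reference, M06-2X/6-311+G(d,p)//B3LYP-D3(BJ)/def2-SVP gives a barrier, counted from the separated molecules, that is 2.5 kcal/mol higher, in electronic energy in the gas phase. And for the third, with B3LYP-D3(BJ)/def2-SVP as the reference, ωB97X-D/6-311+G(d,p)//B3LYP-D3(BJ)/def2-SVP gives a barrier, counted from the separated molecules, that is 2.6 kcal/mol higher, in electronic energy in the gas phase.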